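`C[c:1]1nc[cH:6][n:2][n:7]1.COc1ccc([C:5]#[CH:9])cc1`

Two bonds have to be made and two have to be broken: C1-C5 and C6-C9 form, C1-N7 and N2-C6 break. Here is the reaction as drawn: `C[c:1]1nc[cH:6][n:2][n:7]1.COc1ccc([C:5]#[CH:9])cc1>>COc1ccc(-[c:5]2[c:1](C)nc[cH:6][cH:9]2)cc1.[N:2]#[N:7]`. The six-membered ring of `C[c:1]1nc[cH:6][n:2][n:7]1` runs through C1, which carries the methyl group, then a ring nitrogen, a ring carbon with its hydrogen, C6, N2 and N7. C6 also carries a hydrogen. N2 and N7 are bonded to each other. The alkyne `[CH:9]#[C:5]c1ccc(OC)cc1` has C5 carrying the methoxyphenyl group and C9 carrying a hydrogen. So C1 picks up C5 and C6 picks up C9, and a new six-membered ring results, with N2 and N7 gone as dinitrogen. In the new ring, C1 still bears the methyl group and is bonded to C5, which bears the methoxyphenyl group.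

The step drawn here, read from left to right, is a Diels-Alder reaction of a triazine or pyridazine with an alkyne in which dinitrogen leaves in the same kinetic step. From the saddle point the path followed at this level leads down to the aromatic ring and dinitrogen and passes the bicyclic adduct's geometry without stopping at a minimum.

What I want from the calculation is plain: how high the climb is, where its top lies, and in what order these bonds change. For everything that comes next, the setting, unless another is named: electronic energy, B3LYP-D3(BJ)/def2-SVP, the gas phase, with a barrier measured from the complex of the two partners. The charges are IAO charges and the bond orders are of Wiberg's kind, in the IAO basis.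

Look at the four bonds around C1 and C6, the two ring atoms that take on the alkyne carbons. 2% of the way along the stretch of the path in which the bonds change, the electronic energy at B3LYP-D3(BJ)/def2-SVP in the gas phase lies 18.2 kcal/mol above the complex of the two partners; C1-C5 measures 2.71 Å (bond order 0.07), C6-C9 measures 2.30 Å (0.14), C1-N7 measures 1.35 Å (1.37), N2-C6 measures 1.34 Å (1.40).

Where does the transition state lie? 16% of the stretch of the path in which the bonds change lies before the transition state. At the transition state the four forming and breaking bonds stand, on average, at 20% of their change in bond order; under 40% counts as early and over 60% as late, so it is early; the per cent of the stretch measures something else, the place on the way.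

How high does it stand? The calculation gives a 25.9 kcal/mol barrier above the complex of the two partners, in electronic energy at B3LYP-D3(BJ)/def2-SVP in the gas phase. Beside it stands a 30.3 kcal/mol barrier above the complex of the two partners, in electronic energy at ωB97M-V/def2-TZVP//B3LYP-D3(BJ)/def2-SVP in the gas phase.

Which of the two new bonds has come further at the transition state? At the transition state, C1-C5 is less advanced than C6-C9.

Do the four bonds change together or one after the other? Along the path C1-C5 lags behind C6-C9, and along the path C1-N7 lags behind C1-C5. Along the path N2-C6 and C1-N7 change together. For the pace of the two new bonds and of C1-N7, it pays to read each bond on its own. C6-C9 has made half of its change by 24% of the stretch of the path in which the bonds change, C1-C5 has made half of its change by 40% of that stretch, and C1-N7 has made half of its change by 66% of that stretch. The path runs in two stages through a single transition state, with no minimum between them.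

Now look again at C1, C5, C6 and C9. 98% of the way along the stretch of the path in which the bonds change, the electronic energy at B3LYP-D3(BJ)/def2-SVP in the gas phase lies 57.2 kcal/mol below the complex of the two partners; C1-C5 measures 1.43 Å (bond order 1.26), C6-C9 measures 1.41 Å (1.36), C1-N7 measures 2.27 Å (0.09), N2-C6 measures 2.32 Å (0.09). From the point at 98% of that stretch the energy has 33.5 kcal/mol yet to fall to the minimum at the product end of the path. Overall the step has a -90.7 kcal/mol reaction energy between the minima at the two ends of the path, in electronic energy at B3LYP-D3(BJ)/def2-SVP in the gas phase.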